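`c1ccc([C:1]#[N+:9][S-:3])cc1.CS[C:6]#[CH:4]>>CS[c:6]1[c:1](-c2ccccc2)[n:9][s:3][cH:4]1`

`c1ccc([C:1]#[N+:9][S-:3])cc1.COC[C:6]#[CH:4]>>COC[c:6]1[c:1](-c2ccccc2)[n:9][s:3][cH:4]1`

The two reactions drawn here belong to one class: read from left to right, each is a 1,3-dipolar cycloaddition of a nitrile sulfide to an alkyne.

The methylthio member and the methoxymethyl member share the same dipole, benzonitrile sulfide. Its phenyl ring stands on C1, C1 is triply bonded to N9, which bears a formal positive charge, and N9 is bonded to S3, which bears a formal negative charge. The partner in each member is a terminal alkyne: C4 carries a hydrogen and is triply bonded to C6. In both reactions two bonds form, C1-C6 and S3-C4, and no bond breaks outright. C1-N9 and C6-C4, drawn as triple bonds in the reactants, stand as ring bonds in the products. The one group that differs sits directly on C6, an atom that gains a bond. In the methylthio member, a sulfur on C6 carries a methyl group. In the methoxymethyl member, a methylene on C6 carries an oxygen, and that oxygen carries a methyl group. Each product is an isothiazole, a five-membered ring of three carbons, one nitrogen and one sulfur. Its ring runs from S3 through N9, C1, C6 and C4 back to S3, with the phenyl ring on C1, the varied group on C6 and the hydrogen on C4.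

Both members' barriers are counted from the separated molecules; the geometries come from the gas phase for both media; every barrier below is an electronic energy at B3LYP-D3(BJ)/def2-SVP; at 1.0 kcal/mol or less a gap counts as too close to call.

In the gas phase the calculation gives 6.0 kcal/mol for the methylthio member and 7.1 kcal/mol for the methoxymethyl member, a gap of 1.1 kcal/mol with the methylthio member as the lower.

In a conductor-like polarizable continuum model of toluene the barrier is 7.3 kcal/mol for the methylthio member and 8.2 kcal/mol for the methoxymethyl member: 0.9 kcal/mol apart, and so too close to call.

Going from the gas phase to the conductor-like model of toluene, the barrier of the methylthio member moves by +1.3 kcal/mol, that of the methoxymethyl member by +1.1 kcal/mol; taken as the methoxymethyl member's barrier less the methylthio member's, the gap is +1.1 kcal/mol in the gas phase and +0.9 kcal/mol in the conductor-like model of toluene, a move of 0.2 kcal/mol.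

Across 383 counted pairs of 291 reactions in this class, by size, the median move is 1.2 kcal/mol for a barrier and 0.1 kcal/mol for a gap, and eight gaps of ten move by 0.3 kcal/mol or less; the order that is called in the gas phase, in 134 pairs, stands in the conductor-like model of toluene in 121, is turned round in none and is too close to call in 13; this pair is among those counted.

As for a further pair of this class, the gap in the conductor-like model of toluene is estimated as the gap in the gas phase, plus or minus 0.3 kcal/mol in eight cases of ten; a single barrier is another matter: its median move, 1.2 kcal/mol, is at least twice the gap's, 0.1 kcal/mol; what is counted is what the change of medium does to a pair's gap, not the error of the continuum model.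

For this pair the gap's move is 0.2 kcal/mol: within the 0.3 kcal/mol that covers eight cases of ten; the order of the two is called in the gas phase and too close to call in the conductor-like model of toluene.

How often such an estimate holds was counted on some computed cases of the class; for further cases it may hold less often.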